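One bond has to break in `C[C@@H:2]1[C:7](=O)[CH:1]=[C:9]1c1c(F)c(F)c(F)c(F)c1F>>C/[CH:2]=[C:9](/c1c(F)c(F)c(F)c(F)c1F)[CH:1]=[C:7]=O`: C7-C2, the ring bond between the carbonyl carbon C7 and C2, the carbon that carries the methyl group. No bond forms as drawn. C9-C2 rises to a double bond, C7-C1 rises to a double bond, and C1-C9 drops to a single bond. The reactant is a four-membered ring ketone with one double bond in the ring; the product is an open chain that ends in a ketene.

What is varied? The second reaction is `C[C@@H:2]1[C:7](=O)[CH:1]=[C:9]1C1CCCC1>>C/[CH:2]=[C:9](/C1CCCC1)[CH:1]=[C:7]=O`. It differs in one group, the one on C9: pentafluorophenyl in the reaction above, cyclopentyl here. C9 neither gains nor loses a bond as drawn, but its neighbour C2 loses C7-C2, and C9 itself stands in both C9-C2 and C1-C9. The group is one atom away from the breaking bond. What does this exchange do to the barrier? What does it do at the transition state, and at the end of the step?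

The height comes into view with the energies. The setting, unless another is named: electronic energy, ωB97M-V/def2-TZVP//B3LYP-D3(BJ)/def2-SVP, the gas phase; a barrier is measured from the reactant at its lowest located minimum. Between the two groups, from the pentafluorophenyl member to the cyclopentyl member the barrier in electronic energy above the reactant at its lowest located minimum at ωB97M-V/def2-TZVP//B3LYP-D3(BJ)/def2-SVP in the gas phase goes down by 1.2 kcal/mol, from 33.7 kcal/mol to 32.5 kcal/mol.

Does the breaking bond itself respond to the exchange? C7-C2 is the one bond that goes, and C7 is the end of it that is not bonded to C9. By bond order is meant the Wiberg bond order in the IAO basis, by charge the IAO charge, at B3LYP-D3(BJ)/def2-SVP. Set side by side, the two members are about the same in the share of its change in bond order that C7-C2 has made and the charge on C7, all at the transition state.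

That leaves the other end of the bond. C2 is bonded directly to C9, the carrier of the varied group. What charge does C2 carry at each saddle point? The calculation finds C2 with a charge of -0.19 e at the transition state of the pentafluorophenyl member, and C2 with a charge of -0.21 e at the transition state of the cyclopentyl member.

Where does the step end? Both products are open chains with the varied group still on C9, now between the double bond to C2 and the single bond to C1. For the energy of that end point, the reaction energy in electronic energy between the reactant and the product, each at its lowest located minimum at ωB97M-V/def2-TZVP//B3LYP-D3(BJ)/def2-SVP in the gas phase for the pentafluorophenyl member, 1.3 kcal/mol, and that for the cyclopentyl member, 0.8 kcal/mol, are about the same.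

How much of the barrier comparison hangs on the method behind the energies? With the method that also gave the geometries, the barrier in electronic energy above the reactant at its lowest located minimum at B3LYP-D3(BJ)/def2-SVP in the gas phase for the pentafluorophenyl member, 30.7 kcal/mol, is higher than that for the cyclopentyl member, 29.6 kcal/mol.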